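`N[C:7](=O)[C:6](=[O:1])/[C:9](N)=[CH:8]/N`

Let us start with the two bonds that decide this case: C7-C8 has to be made, and C6-C7 has to be broken. Here is the reaction as drawn: `N[C:7](=O)[C:6](=[O:1])/[C:9](N)=[CH:8]/N>>N[C:7](=O)[CH:8](N)[C:9](N)=[C:6]=[O:1]`. Now read the left-hand side with me. What is C6 bonded to? It carries O1 through a double bond, and it is joined to C7 and to C9. C7 is the carbon of an amide group, with its own oxygen and its own amino group. C9 carries an amino group and is double-bonded to C8, and C8 carries a further amino group and a hydrogen.

And the right-hand side? C7 now sits on C8, so the amide group has moved from C6 across to C8, the two carbons on either side of C9. Two more drawn bonds differ. C6-C9 rises to a double bond, and C9-C8 drops to a single bond. C6 on the right therefore carries two double bonds, one to C9 and one to O1.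

You should now have three open questions. How high is the barrier to this shift? Where along the path does the transition state lie? And do C7-C8 and C6-C7 change together or one after the other?

We need two conventions for the walk. For the energies, energies are given in electronic energy at B3LYP-D3(BJ)/def2-SVP in the gas phase, unless something else is named, and a barrier is counted from the minimum at the reactant end of the path. For the bonds, bond orders are Wiberg bond orders in the IAO basis.

Now set off from the reactant end. Keep your eye on two places in the molecule: the gap between C7 and C8, and the link between C6 and C7. 25% into the stretch of the path in which the bonds change, the electronic energy at B3LYP-D3(BJ)/def2-SVP in the gas phase stands at 60.6 kcal/mol above the minimum at the reactant end of the path; C7-C8 is 2.27 Å long (bond order 0.08), C6-C7 is 1.75 Å long (0.73).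

Move on along the path. Where does the transition state lie? The transition state lies at 52% of the stretch of the path in which the bonds change, and judged by how far the bond changes have come, the transition state is central. In the optimised structure at that saddle point, four of the five labelled atoms form a ring, and C6-O1, a bond that changes only in its computed order, lies outside it. Look at the same gap and the same link there. 52% into the stretch of the path in which the bonds change, the electronic energy at B3LYP-D3(BJ)/def2-SVP in the gas phase stands at 75.0 kcal/mol above the minimum at the reactant end of the path; C7-C8 is 2.09 Å long (bond order 0.35), C6-C7 is 2.02 Å long (0.37).

The point at 52% of that stretch is not the path's end: its energy stands 46.5 kcal/mol above the minimum at the product end of the path. The calculation gives a reaction energy in electronic energy between the minima at the two ends of the path at B3LYP-D3(BJ)/def2-SVP in the gas phase that comes to 28.5 kcal/mol.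

So how high is that saddle point? The path has a barrier of 75.0 kcal/mol in electronic energy above the minimum at the reactant end of the path at B3LYP-D3(BJ)/def2-SVP in the gas phase. Right beside it stands a barrier of 75.7 kcal/mol in electronic energy above the minimum at the reactant end of the path at ωB97M-V/def2-TZVP//B3LYP-D3(BJ)/def2-SVP in the gas phase.

What about the two bonds, then: together, or one after the other? Follow each of them on its own. C6-C7 reaches half of its change at 46% of the stretch of the path in which the bonds change, and C7-C8 reaches half of its change at 59% of that stretch. As for the profile as a whole, the path runs in one stage.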